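Which bonds have to be made and broken in `CC(=O)[C:7]#[N+:1][O-:9].CS[C:4]#[C:2]C>>CS[c:4]1[o:9][n:1][c:7](C(C)=O)[c:2]1C`, and what stands on each side of the arrow? C7-C2 and O9-C4 are the two bonds to be made, and no pair of bonded atoms comes apart. The step drawn here, read from left to right, is a 1,3-dipolar cycloaddition of a nitrile oxide to an alkyne. The nitrile oxide `CC(=O)[C:7]#[N+:1][O-:9]` has an acetyl group on C7; C7 is triply bonded to N1, which carries a formal positive charge and is bonded to O9, which carries a formal negative charge. The alkyne `C[C:2]#[C:4]SC` has its triple bond between C4 and C2, with a methylthio group on C4 and a methyl group on C2. The single molecule on the right, `CS[c:4]1[o:9][n:1][c:7](C(C)=O)[c:2]1C`, is an isoxazole: a five-membered ring that runs O9, N1, C7, C2, C4 and closes through the new O9-C4 bond. In this ring C4 bears the methylthio group, C2 the methyl group and C7 the acetyl group. The product is drawn with no formal charges. Both triple bonds of the left side, C7-N1 and C2-C4, are ring bonds on the right. A reaction energy is the difference between the separate, relaxed molecules of the two sides; the geometries come from B3LYP-D3(BJ)/def2-SVP and stay the same at both levels; the comparison is of electronic energies in the gas phase. At B3LYP-D3(BJ)/def2-SVP this step's reaction energy is -82.3 kcal/mol; at B3LYP-D3(BJ)/def2-TZVP it is -75.8 kcal/mol: a shift of +6.5 kcal/mol. In this class, with 231 steps counted, the shift has its median at +6.5 kcal/mol; +5.4 kcal/mol to +7.7 kcal/mol holds eight of ten; this step, one of those counted, lies inside that span. For a further step of this class, add 6.5 kcal/mol to the value at B3LYP-D3(BJ)/def2-SVP, and the result estimates its reaction energy at B3LYP-D3(BJ)/def2-TZVP, usually to within 1.2 kcal/mol (how far the span above reaches from its median); such a margin covers the move from one level to the other and says nothing of the error left at the second. On this step -82.3 kcal/mol plus 6.5 kcal/mol gives -75.8 kcal/mol, which is the value computed at B3LYP-D3(BJ)/def2-TZVP to the tenth.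

How often such an estimate holds was counted on some computed cases of the class; for further cases it may hold less often.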